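How high is the barrier when this ketene closes its ring, and what margin do I keep on a further step of the same class?

Start with the groups on and next to the reacting atoms, as drawn: `CCOC(=O)/[C:8]([CH:6]=[CH2:1])=[CH:2]/[CH:5]=[C:9]=O>>CCOC(=O)[C:8]1=[CH:6][CH2:1][C:9](=O)[CH:5]=[CH:2]1`. As drawn, from left to right, this step is a six-electron ring closure of a dienylketene to a cyclohexa-2,4-dienone.

The new bond joins C9 and C1. C9 is the ketene carbon, double-bonded to oxygen and to C5. C1 is the methylene end of a vinyl group, double-bonded to C6. C6 bears one hydrogen and is bonded to C8, and C8 carries the ethyl ester group. C8 is double-bonded to C2, and C2 is bonded to C5; each of C2 and C5 bears one hydrogen.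

In the step C9-C1 forms. C6-C1 drops to a single bond and C8-C6 rises to a double bond. C2-C8 drops to a single bond, C5-C2 rises to a double bond, and C9-C5 drops to a single bond. The product holds a new six-membered carbon ring. In it C9 bears a carbonyl oxygen and is bonded to C1 and C5, and C1 is a ring methylene group bonded to C9 and C6.

Both barriers count from the minimum at the reactant end of the path, at B3LYP-D3(BJ)/def2-SVP, with geometries and harmonic frequencies of that level, as an ideal gas at 298.15 K and 1 atm; in this class one molecule passes through the saddle point. A Gibbs free energy of activation adds to the electronic barrier the changes in zero-point energy, thermal enthalpy and, times minus the temperature, entropy. In free energy the barrier of this step reads 6.5 kcal/mol, in electronic energy 5.5 kcal/mol: they differ by the correction, +1.0 kcal/mol. Taken alone the entropy term amounts to +1.8 kcal/mol; with one molecule, translation is kept and rotation nearly so, and what changes is vibration. +1.0 kcal/mol is the median correction over 66 of the class's steps, and +0.6 kcal/mol to +1.3 kcal/mol holds four in five of them; the step told here lies inside that range. On a further step of the class add 1.0 kcal/mol to the electronic barrier and keep a margin of 0.4 kcal/mol: that held in at least four of five counted steps. Checked on this step itself: 6.5 kcal/mol from the rule, 6.5 kcal/mol from the calculation, a distance of 0.0 kcal/mol, inside the margin.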